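A: In `FC(F)(F)/[CH:8]=[CH:1]\[O:9][CH2:6][C:4]#[CH:5]>>FC(F)(F)[C@H:8]([CH:5]=[C:4]=[CH2:6])[CH:1]=[O:9]` the trifluoromethyl group sits on C8, C1 carries O9, and O9 is joined to the methylene carbon C6, which stands next to the alkyne carbons C4 and C5.

B: And on the right-hand side?

A: There C1 and O9 make up the aldehyde group, C8 holds the trifluoromethyl group and C5, and C5, C4 and C6 make up the allene. C8-C5 forms and O9-C6 breaks. As drawn, C1-O9 rises to a double bond, C6-C4 rises to a double bond, C4-C5 drops from a triple to a double bond and C8-C1 drops to a single bond. As drawn, from left to right, this step is a propargyl Claisen-type [3,3]-sigmatropic rearrangement to an allene.

B: Reading only the structures, what would one expect for the course of the step?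

A: The forecaster reasoned that the reacting atoms form a cyclic array, and it expected one stage with a single transition state and no intermediate. The forecaster concluded that the transition state should be central with both bonds partly developed, since turning the enol ether into a carbonyl should make the step exothermic.

B: And the two drawn bonds, one against the other?

A: The forecaster reasoned that O9-C6 should loosen first because the oxygen lone pairs should stabilise the fragment at C6, C4 and C5, a mistaken premise, since O9 and its lone pairs stay with C1 and C8 as that bond breaks. It reasoned that the new bond to the bending carbon C5 should catch up afterward.

B: What about the height of the climb?

A: The forecaster expected a barrier above that of a typical aliphatic rearrangement because bending the alkyne should cost energy and the trifluoromethyl group should make C8 a poorer nucleophile.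

B: Then let us walk the path. What do the energies and bond orders refer to here?

A: Barriers are counted from the minimum at the reactant end of the path; unless something else is named they are given in electronic energy, in the gas phase, at B3LYP-D3(BJ)/def2-SVP. By bond order is meant the Wiberg bond order in the IAO basis, by charge the IAO charge.

B: What do C8-C5 and O9-C6 look like at the opening of the stretch?

A: 2% into the stretch of the path in which the bonds change, the electronic energy at B3LYP-D3(BJ)/def2-SVP in the gas phase stands at 14.7 kcal/mol above the minimum at the reactant end of the path; C8-C5 is 2.60 Å long (bond order 0.05), O9-C6 is 1.48 Å long (0.86).

B: How many stages does the path have?

A: The blind forecast that the path would run in one stage holds: the path runs in one stage.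

B: Where does the transition state lie?

A: The transition state comes at 39% of the stretch of the path in which the bonds change. The blind forecast that the transition state would be central does not hold: the two forming and breaking bonds have made 37% of their change in bond order at the transition state, on average: by that measure (under 40% early, over 60% late) it is early; where it lies on the way, in per cent of the stretch, is another measure.

B: Do C8-C5 and O9-C6 change together or one after the other?

A: At the transition state, O9-C6 and C8-C5 are about equally far along. The blind forecast that O9-C6 would change before C8-C5 along the path stays open: the calculation does not settle it.

B: How high is the barrier?

A: The calculation gives a barrier in electronic energy above the minimum at the reactant end of the path at ωB97M-V/def2-TZVP//B3LYP-D3(BJ)/def2-SVP in the gas phase that comes to 28.2 kcal/mol. Beside that figure stands a barrier in electronic energy above the minimum at the reactant end of the path at B3LYP-D3(BJ)/def2-SVP in the gas phase that comes to 25.0 kcal/mol. The blind forecast of 30.0 kcal/mol for the barrier in electronic energy above the minimum at the reactant end of the path at B3LYP-D3(BJ)/def2-SVP in the gas phase was 5.0 kcal/mol too high.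

B: And what do C8-C5 and O9-C6 look like on the far side of the transition state?

A: 77% into the stretch of the path in which the bonds change, the electronic energy at B3LYP-D3(BJ)/def2-SVP in the gas phase stands at 3.8 kcal/mol above the minimum at the reactant end of the path; C8-C5 is 1.71 Å long (bond order 0.83), O9-C6 is 2.12 Å long (0.13). The point at 77% of that stretch is not the path's end: its energy stands 29.1 kcal/mol above the minimum at the product end of the path. The step has a -25.3 kcal/mol reaction energy in electronic energy between the minima at the two ends of the path at B3LYP-D3(BJ)/def2-SVP in the gas phase.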